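`CCOC(=O)c1ccc[c:4]([C:5](=O)[N:9]=[N+:7]=[N-:1])c1`

C4-N9 has to form, and C4-C5 and N9-N7 have to break, in `CCOC(=O)c1ccc[c:4]([C:5](=O)[N:9]=[N+:7]=[N-:1])c1>>CCOC(=O)c1ccc[c:4]([N:9]=[C:5]=O)c1.[N:7]#[N:1]`. The step drawn here, read from left to right, is a Curtius rearrangement. On the left stands one molecule, `CCOC(=O)c1ccc[c:4]([C:5](=O)[N:9]=[N+:7]=[N-:1])c1`, an acyl azide built on a benzene ring. The six-membered carbon ring carries two substituents, an ethyl ester group and the acyl azide group, and one ring carbon lies between the two ring carbons that bear them. The acyl azide group hangs on C4, a ring carbon with no hydrogen, whose neighbours are two ring carbons and C5. C5 is the carbonyl carbon, bonded to C4, to its oxygen and to N9. The azide part is a chain of three nitrogens, N9, N7 and N1, drawn with a formal positive charge on N7 and a formal negative charge on N1. On the right stand two molecules: the aryl isocyanate `CCOC(=O)c1ccc[c:4]([N:9]=[C:5]=O)c1` and dinitrogen `[N:7]#[N:1]`, which is made of N7 and N1. C4-N9 forms, which puts nitrogen N9 on the ring carbon C4 in the place of C5. C4-C5 breaks, leaving C5 bonded to N9 and its oxygen alone. N9-N7 breaks, and that cuts the two end nitrogens away from the isocyanate. C5-N9, drawn single on the left, rises to a double bond. N7-N1 is drawn double on the left and triple on the right, with no formal charge on either atom.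

One set of geometries, optimised at B3LYP-D3(BJ)/def2-SVP, serves both levels; the energies are electronic, in the gas phase; each reaction energy is taken between the separate, relaxed molecules of the two sides. This step's reaction energy reads -44.0 kcal/mol at B3LYP-D3(BJ)/def2-SVP and -48.6 kcal/mol at B3LYP-D3(BJ)/def2-TZVP; the shift is -4.6 kcal/mol. For this class (224 counted steps), shifts run from -5.4 kcal/mol to -4.5 kcal/mol in eight cases of ten, with a median of -4.8 kcal/mol; this step, one of those counted, lies inside that span. As to a further step of the class, take 4.8 kcal/mol off the value at B3LYP-D3(BJ)/def2-SVP, and the result estimates its reaction energy at B3LYP-D3(BJ)/def2-TZVP, allowing 0.6 kcal/mol (how far the span above reaches from its median); what the margin covers is the shift's spread among the counted steps, not the error of either level. Worked on this step, -44.0 kcal/mol less 4.8 kcal/mol makes -48.8 kcal/mol, against -48.6 kcal/mol at B3LYP-D3(BJ)/def2-TZVP, a gap of 0.2 kcal/mol, inside the margin.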